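Problem. For the addition `CC1(N)[CH2:7][CH:2]1[OH:6].[CH2:4]=[CH2:8]>>CC(N)([CH2:7][CH2:8][CH3:4])[CH:2]=[O:6]`, how high is the barrier, and which of the two forming bonds, C4-H6 or C7-C8, is further along at the transition state? On the convention: what follows is electronic energy at B3LYP-D3/TZVP in the gas phase wherever nothing else is named, with each barrier counted from the separate reactants, each as the data set optimised it on its own. The energies are the RGD1 data set's own, at B3LYP-D3/TZVP; the set assigned the saddle point to this reaction with a trained classifier and reports no path followed from it at a DFT level; bond orders and charges are ours, at B3LYP-D3(BJ)/def2-SVP on the data set's geometries.

Solution. The structures come first. The reactant `CC1(N)[CH2:7][CH:2]1[OH:6]` is a three-membered carbon ring. One ring carbon, C2, bears the hydroxyl group O6-H6. The second, C7, is a methylene group. The third bears a methyl group and an amino group and is bonded to both C2 and C7. The other reactant is the alkene `[CH2:4]=[CH2:8]`. In the product `[CH3:4][CH2:8][CH2:7]C(C)(N)[CH:2]=[O:6]` the ring is gone and C2 is an aldehyde carbon. Setting the two sides next to each other gives the list of changes. C4-H6 forms and C7-C8 forms. O6-H6 breaks and C7-C2 breaks. C2-O6 rises to a double bond, and C8-C4 drops to a single bond. The reacting atoms H6, O6, C2, C7, C8 and C4 form a ring of six atoms at the transition state.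

What would one expect for the barrier from the structures alone? The forecaster reasoned that opening the small ring and gaining a carbonyl group should release much energy. The forecaster argued that the amino group should loosen the neighbouring ring bond and ease the step somewhat, mistaking that bond for the one that breaks, C7-C2, which lies opposite the amino-bearing carbon. It reasoned that the plain alkene brings no help of its own, so the barrier should remain considerable. The calculation gives a 41.0 kcal/mol barrier in electronic energy at B3LYP-D3/TZVP in the gas phase (above the separate reactants, each as the data set optimised it on its own). On the barrier: the blind forecast of 32.0 kcal/mol for the barrier in electronic energy at B3LYP-D3/TZVP in the gas phase (above the separate reactants, each as the data set optimised it on its own) lies 9.0 kcal/mol under the calculated value. For the balance of the two sides the calculation gives a reaction energy of -42.1 kcal/mol in electronic energy at B3LYP-D3/TZVP in the gas phase (between the molecules of the two sides, each as the data set optimised it on its own). The back reaction has a reverse barrier of 83.1 kcal/mol in electronic energy at B3LYP-D3/TZVP in the gas phase (above the product as the data set optimised it on its own).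

Where does the hydrogen sit at the saddle point? The forecaster expected an early transition state for so much energy released. The forecaster inferred that H6 should still lie closer to O6 than to C4. It expected the oxygen-hydrogen bond to be only a little stretched and the new carbon-hydrogen bond to be still long. The calculated geometry has lengths of 1.28 Å for C4-H6 and 2.41 Å for C7-C8 and 1.32 Å for O6-H6 and 1.86 Å for C7-C2 at the transition state. On the forming bond to hydrogen: the forecast of 1.40 Å for C4-H6 is 0.12 Å longer than the calculated value and counts as a hit. On the breaking bond to hydrogen: the forecast of 1.18 Å for O6-H6 is 0.14 Å shorter than the calculated value and counts as a hit.

How far has each forming bond changed? A word on the measure: bond orders are Wiberg bond orders in the IAO basis and charges are IAO charges, at B3LYP-D3(BJ)/def2-SVP on the data set's geometries. The saddle point shows a C4-H6 bond order of 0.52 at the transition state and a C7-C8 bond order of 0.35. As shares of the change between reactant and product, C4-H6 stands at 54% of its change in bond order, and C7-C8 stands at 34% of its change in bond order. On the two forming bonds: at the transition state, C4-H6 is further along than C7-C8. For the two breaking bonds, O6-H6 stands at 60% of its change in bond order at the transition state, and C7-C2 stands at 44% of its change in bond order. Over all four, the four forming and breaking bonds have made 48% of their change in bond order on average, and the transition state is central.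

Answer: a barrier of 41.0 kcal/mol in electronic energy at B3LYP-D3/TZVP in the gas phase (above the separate reactants, each as the data set optimised it on its own); C4-H6 further along than C7-C8 at the transition state.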